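`C/[N+:6]([CH2-:2])=[CH:1]/C.CO[CH:8]=[CH2:5]>>CO[C@@H:8]1[CH2:2][N:6](C)[C@@H:1](C)[CH2:5]1`

`C[N+:6](=[CH2:1])[CH2-:2].CO[CH:8]=[CH2:5]>>CO[C@H:8]1[CH2:2][N:6](C)[CH2:1][CH2:5]1`

The two reactions shown share their class: either one, taken from left to right as drawn, is a 1,3-dipolar cycloaddition of an azomethine ylide to an alkene.

The methyl member and the hydrogen member start from the same alkene, with the methoxy group on C8 and a methylene end at C5. On the left of each reaction, that alkene stands beside an azomethine ylide, the chain C1, N6, C2, with a methyl group and a positive charge on N6 and a negative charge on C2. On the right of each stands one neutral molecule, a saturated five-membered ring holding one nitrogen. The new bonds are C1-C5 and C2-C8, and they close that ring. C1-N6 drops to a single bond, and C5-C8 drops to a single bond. The one group that differs sits on C1: the methyl member has a methyl group there, the hydrogen member a hydrogen. C1 is an atom whose bonds change, and the group stays on it on both sides: on the left C1 is doubly bonded to N6, on the right it is a ring carbon between N6 and C5.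

Either member's reaction energy is a difference between the separate, relaxed molecules of the two sides: right-hand side less left-hand side; a difference of 1.0 kcal/mol or less is too close to call; above that, the lower reaction energy is the more negative or less positive one; at neither level is a structure relaxed again: reactants and products stand as optimised at B3LYP-D3(BJ)/def2-SVP; the reaction energies compared are electronic ones, for the gas phase.

The methyl member's reaction energy at B3LYP-D3(BJ)/def2-SVP amounts to -62.7 kcal/mol, the hydrogen member's to -65.1 kcal/mol: the hydrogen member is lower in reaction energy by 2.4 kcal/mol.

At ωB97M-V/def2-TZVP the methyl member shows a reaction energy of -68.1 kcal/mol, the hydrogen member one of -70.2 kcal/mol: a difference of 2.1 kcal/mol, and the hydrogen member lies lower.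

The difference, the hydrogen member's reaction energy less the methyl member's, is itself a reaction energy: that of a formal exchange, the hydrogen member's reaction run forwards and the methyl member's run backwards.

The shifts from B3LYP-D3(BJ)/def2-SVP to ωB97M-V/def2-TZVP are -5.4 kcal/mol (the methyl member) and -5.1 kcal/mol (the hydrogen member); that takes the difference from -2.4 kcal/mol to -2.1 kcal/mol: a change of 0.3 kcal/mol.

For 603 counted pairs from 487 reactions of the class, the median shift of a reaction energy is 6.5 kcal/mol in size, the median change of a difference 0.8 kcal/mol; eight in ten differences change by 1.4 kcal/mol or less; of 488 pairs with a lower member at B3LYP-D3(BJ)/def2-SVP, that member is still the lower at ωB97M-V/def2-TZVP in 442, the other one in 2, and the call is too close in 44; this pair was itself counted for the class.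

If a pair is a new one of this class, the difference at ωB97M-V/def2-TZVP can be put equal to the one at B3LYP-D3(BJ)/def2-SVP, a rule that is off by 1.4 kcal/mol or less eight times out of ten; of the 488 ranked pairs the ranking survives in 442; one reaction energy alone shifts by 6.5 kcal/mol in the median, at least double the 0.8 kcal/mol of a difference; what is measured is the change of level, not the error of either level.

This pair: a change of 0.3 kcal/mol in the difference, within the 1.4 kcal/mol that covers eight pairs in ten; the ranking is the same both times: the hydrogen member lies lower at B3LYP-D3(BJ)/def2-SVP and at ωB97M-V/def2-TZVP.

How often such an estimate holds was counted on some computed cases of the class; for further cases it may hold less often.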